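The furan ring of `Cl[c:2]1o[cH:7][cH:4][cH:8]1` carries a chlorine atom on C2, next to the ring oxygen; C7, on the other side of that oxygen, bears only hydrogen, as do C8 and C4 between them. In `O=C/[CH:1]=[CH:3]/c1ccco1` the double bond C3-C1 stands between two groups: the aldehyde group is attached to C1, and a furyl ring is attached to C3. The product `O=C[C@@H:1]1[C@@H:7]2O[C@@:2](Cl)([CH:8]=[CH:4]2)[C@H:3]1c1ccco1` shows what has to happen. C2-C3 forms, which joins the chlorine-bearing carbon to the furyl-bearing one, and C7-C1 forms, which joins the unsubstituted end of the chlorofuran to the carbon next to the aldehyde. C2-C8 and C4-C7 each drop to a single bond, C8-C4 rises to a double bond, and C3-C1 drops to a single bond. The ring oxygen remains bonded to C2 and C7 and so becomes a bridge in the bicyclic product.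

At the saddle point the reacting atoms form a ring of six atoms, and the arrangement is exo, with the enal s-cis. The saddle point and the minima on both sides of it were optimised at B3LYP-D3(BJ)/def2-SVP in the gas phase; each of the other levels discussed below is a single point on those structures. A convention is needed before any energy appears: unless something else is named, an energy here is an electronic energy at B3LYP-D3(BJ)/def2-SVP in the gas phase, and a barrier is counted from the separated molecules.

How does the barrier of this one step differ among these levels? What does the dispersion term contribute? What does a second basis set do, what a second functional, and what a level that differs in both?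

The shifts come before the barriers themselves. For the dispersion term, at B3LYP-D3(BJ)/def2-SVP, in electronic energy, the D3(BJ) dispersion term lowers the barrier, counted from the separated molecules, by 11.1 kcal/mol. With the basis set exchanged, set against B3LYP-D3(BJ)/def2-SVP, B3LYP-D3(BJ)/6-31G(d)//B3LYP-D3(BJ)/def2-SVP moves the barrier, counted from the separated molecules, by 0.2 kcal/mol, which counts as about the same, both in electronic energy in the gas phase. With the basis set kept and the functional exchanged, set against B3LYP-D3(BJ)/def2-SVP, PBE0-D3(BJ)/def2-SVP//B3LYP-D3(BJ)/def2-SVP lowers the barrier, counted from the separated molecules, by 4.1 kcal/mol, both in electronic energy in the gas phase. For the remaining level, set against B3LYP-D3(BJ)/def2-SVP, ωB97X-D/def2-TZVP//B3LYP-D3(BJ)/def2-SVP raises the barrier, counted from the separated molecules, by 5.9 kcal/mol, both in electronic energy in the gas phase.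

The barriers can now be set out in the same sequence. The optimisation level yields a barrier of 18.1 kcal/mol in electronic energy above the separated molecules at B3LYP-D3(BJ)/def2-SVP in the gas phase. Leaving the dispersion term out, one obtains a barrier of 29.3 kcal/mol in electronic energy above the separated molecules at B3LYP/def2-SVP//B3LYP-D3(BJ)/def2-SVP in the gas phase. The second basis set comes with a barrier of 17.9 kcal/mol in electronic energy above the separated molecules at B3LYP-D3(BJ)/6-31G(d)//B3LYP-D3(BJ)/def2-SVP in the gas phase. The second functional has a barrier of 14.0 kcal/mol in electronic energy above the separated molecules at PBE0-D3(BJ)/def2-SVP//B3LYP-D3(BJ)/def2-SVP in the gas phase. The fifth entry is a barrier of 24.0 kcal/mol in electronic energy above the separated molecules at ωB97X-D/def2-TZVP//B3LYP-D3(BJ)/def2-SVP in the gas phase.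

The reaction energies are a separate matter and are taken in the same sequence. The calculation finds a reaction energy of -3.7 kcal/mol in electronic energy between the separate, relaxed molecules of the two sides at B3LYP-D3(BJ)/def2-SVP in the gas phase. Next stands a reaction energy of 6.9 kcal/mol in electronic energy between the separate, relaxed molecules of the two sides at B3LYP/def2-SVP//B3LYP-D3(BJ)/def2-SVP in the gas phase. Then comes a reaction energy of -5.2 kcal/mol in electronic energy between the separate, relaxed molecules of the two sides at B3LYP-D3(BJ)/6-31G(d)//B3LYP-D3(BJ)/def2-SVP in the gas phase. The fourth value is a reaction energy of -12.7 kcal/mol in electronic energy between the separate, relaxed molecules of the two sides at PBE0-D3(BJ)/def2-SVP//B3LYP-D3(BJ)/def2-SVP in the gas phase. The series closes with a reaction energy of -5.7 kcal/mol in electronic energy between the separate, relaxed molecules of the two sides at ωB97X-D/def2-TZVP//B3LYP-D3(BJ)/def2-SVP in the gas phase.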